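Student: What changes between the two sides of this step, atom by atom?

Tutor: Start with the groups on the reacting atoms in `[CH:4]#[N+:7][CH2-:2].C=CC(=O)[CH:1]=[CH2:3]>>C=CC(=O)[C@@H:1]1[CH2:2][N:7]=[CH:4][CH2:3]1`. C1 carries one hydrogen and the carbonyl group, and C3, its double-bond partner, is a methylene end. As drawn, from left to right, this step is a 1,3-dipolar cycloaddition of a nitrile ylide to an alkene. The ylide `[CH:4]#[N+:7][CH2-:2]` is a chain of three heavy atoms: C4 carries one hydrogen and a triple bond to N7, which has a formal positive charge, and C2 is a methylene carbon with a formal negative charge. The other reactant `C=CC(=O)[CH:1]=[CH2:3]` is a ketone with a vinyl group on each side of its carbonyl carbon. The product side holds one molecule, `C=CC(=O)[C@H:1]1[CH2:3][CH:4]=[N:7][CH2:2]1`, with a five-membered ring of C1, C2, N7, C4 and C3. The new bonds are C4-C3 and C2-C1, and C3-C1 drops to a single bond. The carbon-nitrogen triple bond is gone, a carbon-nitrogen double bond stands in the ring, and neither formal charge remains.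

A reaction energy is the difference between the separate, relaxed molecules of the two sides; the two levels differ in how the energy is computed, not in the structures: the geometries are those of B3LYP-D3(BJ)/def2-SVP; the energies are electronic, in the gas phase.

For this step the calculation gives a reaction energy of -73.6 kcal/mol at M06-2X/def2-TZVP and of -76.7 kcal/mol at ωB97M-V/def2-TZVP; that is a shift of -3.1 kcal/mol.

For this class (262 counted steps), the median shift is -3.8 kcal/mol, with eight of ten between -4.3 kcal/mol and -3.4 kcal/mol; among those counted, this step lies over that span.

For a further step in this class, take 3.8 kcal/mol off the value at M06-2X/def2-TZVP, and the result estimates that step's reaction energy at ωB97M-V/def2-TZVP, allowing 0.5 kcal/mol, that span's farthest reach from its median; it is the shift's spread that the margin measures: how near either level comes to the true value is another matter.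

Applied to this step, the rule turns -73.6 kcal/mol into -77.4 kcal/mol (less 3.8 kcal/mol), where ωB97M-V/def2-TZVP gives -76.7 kcal/mol; the difference, 0.7 kcal/mol, is outside the margin.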